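A: Start from the drawing, `CC(C)O/[CH:4]=[CH:6]\[O:2][CH2:9][CH:7]=[CH2:1]`. C4 carries the isopropoxy group and is doubly bonded to C6. C6 bears O2, and O2 is tied to the methylene C9. C9 sits next to the vinyl pair C7 and C1.

B: And the product, `CC(C)O[C@@H:4]([CH2:1][CH:7]=[CH2:9])[CH:6]=[O:2]`?

A: There C4 holds the isopropoxy group, the aldehyde carbon C6 and the methylene C1. C4-C1 forms and O2-C9 breaks. C6-O2 rises to a double bond, and so does C9-C7. C4-C6 drops to a single bond, and so does C7-C1.

B: Six atoms change partners, then. What shape do they take at the saddle point?

A: The reacting atoms form a ring of six atoms, a chair.

B: How high is the barrier? And what do we mean by that word: which kind of energy, and counted from where?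

A: A convention comes before any value: what follows is electronic energy at ωB97M-V/def2-TZVP on geometries from B3LYP-D3(BJ)/def2-SVP in the gas phase wherever nothing else is named, with each barrier counted from the reactant at its lowest located minimum. On those terms the calculation gives a barrier of 29.6 kcal/mol in electronic energy above the reactant at its lowest located minimum at ωB97M-V/def2-TZVP//B3LYP-D3(BJ)/def2-SVP in the gas phase.

B: There is one molecule only. Is the lowest minimum the place where the path itself starts?

A: Followed back from the saddle point, the path yields a barrier of 29.6 kcal/mol in electronic energy above the minimum at the reactant end of the path at ωB97M-V/def2-TZVP//B3LYP-D3(BJ)/def2-SVP in the gas phase.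

B: Now the kinds of energy. What is the next one after the bare electronic value?

A: Zero-point energy is the vibrational energy that a molecule keeps even in its lowest vibrational state. With it included, the computed value is a barrier of 28.3 kcal/mol in electronic energy with zero-point energy above the reactant at its lowest located minimum at ωB97M-V/def2-TZVP//B3LYP-D3(BJ)/def2-SVP in the gas phase.

B: And the thermal terms?

A: As for enthalpy, going from electronic energy to enthalpy at B3LYP-D3(BJ)/def2-SVP in the gas phase lowers the barrier, counted from the reactant at its lowest located minimum, by 1.8 kcal/mol. At the better energy level this means a barrier of 27.7 kcal/mol in enthalpy above the reactant at its lowest located minimum at ωB97M-V/def2-TZVP//B3LYP-D3(BJ)/def2-SVP in the gas phase.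

B: Does the handling of the soft vibrations matter for the free energy?

A: With the low modes damped, the saddle point stands at a barrier of 29.5 kcal/mol in free energy (low modes after Grimme, 1 atm) above the reactant at its lowest located minimum at ωB97M-V/def2-TZVP//B3LYP-D3(BJ)/def2-SVP in the gas phase.

B: Does the standard state change it?

A: For the other standard state the result is a barrier of 29.5 kcal/mol in free energy (low modes after Grimme, 1 M) above the reactant at its lowest located minimum at ωB97M-V/def2-TZVP//B3LYP-D3(BJ)/def2-SVP in the gas phase.

B: And the plain harmonic treatment, which many people quote?

A: That treatment leads to a barrier of 30.3 kcal/mol in free energy (harmonic, 1 atm) above the reactant at its lowest located minimum at ωB97M-V/def2-TZVP//B3LYP-D3(BJ)/def2-SVP in the gas phase.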